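Start with the two molecules as drawn. In `C[C:8](C)=[N+:4]=[N-:2]` the carbon C8 carries two methyl groups and is joined to N4, which in turn is joined to the terminal N2. C8 and N2 are the two ends of this three-atom chain, with a formal positive charge on N4 in the middle and a formal negative charge on N2. In `C/[CH:5]=[CH:7]/CO` the double bond joins C5 and C7. C5 carries a methyl group, C7 carries a hydroxymethyl group, and the two groups stand trans across the double bond. Each alkene carbon also keeps one hydrogen.

Which end of the chain goes to which alkene carbon? That question makes the fork. On path 1, C8-C5 and N2-C7 form: `C[C:8](C)=[N+:4]=[N-:2].C/[CH:5]=[CH:7]/CO>>C[C:8]1(C)[N:4]=[N:2][C@@H:7](CO)[C@@H:5]1C`. On path 2 the pairing is crossed, and C8-C7 and N2-C5 form: `C[C:8](C)=[N+:4]=[N-:2].C/[CH:5]=[CH:7]/CO>>C[C:8]1(C)[N:4]=[N:2][C@@H:5](C)[C@@H:7]1CO`. Two new bonds form on each path, and a five-membered ring of two nitrogens and three carbons closes. On either path C5-C7 drops to a single bond, and C8-N4 drops to a single bond.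

What could the structures alone suggest? The forecaster reasoned that C8 with its two methyl groups would seek the alkene carbon bearing the smaller group, and it judged that carbon to be C5. The forecaster argued that the hydroxymethyl group would slightly deplete C7 of electrons and leave C5 as the better partner for a nucleophilic C8. The forecaster pictured the hydroxyl group reaching toward the lone pair of N2 on path 1, and it expected that contact to help. The forecaster reasoned that these three effects would all pull the same way. The forecaster expected that path 1 would have the lower barrier.

Barriers are counted from the separated molecules; unless something else is named they are given in electronic energy, in the gas phase, at ωB97M-V/def2-TZVP//B3LYP-D3(BJ)/def2-SVP. The blind forecast that path 1 would have the lower barrier does not hold: the barrier in electronic energy above the separated molecules at ωB97M-V/def2-TZVP//B3LYP-D3(BJ)/def2-SVP in the gas phase on path 2, 14.1 kcal/mol, and that on path 1, 13.5 kcal/mol, are about the same.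

What do the two transition states look like? On each path the two forming bonds are the ones to watch. To follow their progress, by bond order is meant the Wiberg bond order in the IAO basis, at B3LYP-D3(BJ)/def2-SVP.

Take path 1, with C8 approaching C5 and N2 approaching C7. The optimised structure has 2.28 Å for C8-C5 and 2.29 Å for N2-C7 at the transition state of path 1. C8-C5 has made 34% of its change in bond order, and N2-C7 has made 30% of its change in bond order. At the transition state of path 1, C8-C5 and N2-C7 are about equally far along.

Path 2 pairs C8 with C7 and N2 with C5. The computed geometry has 2.28 Å for C8-C7 and 2.25 Å for N2-C5 at the transition state of path 2. C8-C7 has made 35% of its change in bond order, while N2-C5 has made 31% of its change in bond order. At the transition state of path 2, C8-C7 and N2-C5 are about equally far along.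

Where do these structures stand on the way from the reactants to the products? The transition state is early in both paths.

With both structures in hand, the calculation finds that the barrier in electronic energy above the separated molecules at ωB97M-V/def2-TZVP//B3LYP-D3(BJ)/def2-SVP in the gas phase of path 1 and that of path 2 lie 0.6 kcal/mol apart, which counts as about the same. Path 1 and path 2 lie too close to name a winner.

What of the two products? In the calculation, the reaction energy in electronic energy between the separate, relaxed molecules of the two sides at ωB97M-V/def2-TZVP//B3LYP-D3(BJ)/def2-SVP in the gas phase on path 1, -45.1 kcal/mol, is lower than that on path 2, -43.7 kcal/mol.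

One further pair of barriers remains to be set beside the first. The barrier in electronic energy above the separated molecules at B3LYP-D3(BJ)/def2-SVP in the gas phase on path 2, 10.5 kcal/mol, and that on path 1, 9.8 kcal/mol, are about the same.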